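Notes to self on `[H]/N=[C:6](/[C-:5]=[O+:1]\[H])\[CH:7]=C/C>>C/C=[CH:7]\[C:5]([OH:1])=[C:6]=N`. Start with what sits where in the reactant `[H]/N=[C:6](/[C-:5]=[O+:1]\[H])\[CH:7]=C/C`. C6 is the imine carbon: it is double-bonded to a nitrogen that carries one hydrogen, and it has two carbon neighbours, C5 and C7. C5 is drawn with a negative formal charge and a double bond to O1. O1 carries a hydrogen and the positive formal charge. C5 has no substituent besides O1 and C6. C7 is the inner carbon of a propenyl group, whose outer end bears the methyl group.

Now the product `C/C=[CH:7]\[C:5]([OH:1])=[C:6]=N`. The propenyl group sits on C5, O1 is a plain hydroxyl group, and C6 keeps only C5 and the nitrogen as neighbours. So the propenyl group shifts from one carbon to the adjacent one. C5-C7 forms and C7-C6 breaks. As drawn, C5-O1 drops to a single bond and C5-C6 rises to a double bond. At the saddle point the reacting atoms C5, C6 and C7 make a ring of three atoms.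

The saddle point and the minima on both sides were optimised at B3LYP-D3(BJ)/def2-SVP; every other level enters as a single point on those structures. Convention for the energies: what follows is electronic energy at B3LYP-D3(BJ)/def2-SVP in the gas phase wherever nothing else is named, with each barrier counted from the minimum at the reactant end of the path.

Questions to keep open. What does the dispersion term do to the barrier of this shift? How many kcal/mol does the barrier move on going to the other level? How high is it at each level?

Shifts come ahead of the absolute values. On the dispersion question, at B3LYP-D3(BJ)/def2-SVP, in electronic energy, the D3(BJ) dispersion term moves the barrier, counted from the minimum at the reactant end of the path, by 0.1 kcal/mol, which counts as about the same. For the change of level, going from B3LYP-D3(BJ)/def2-SVP to M06-2X/def2-TZVP//B3LYP-D3(BJ)/def2-SVP, in electronic energy in the gas phase, lowers the barrier, counted from the minimum at the reactant end of the path, by 3.0 kcal/mol.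

Now the barriers themselves: keeping the structures of the saddle point and of the minima on both sides as B3LYP-D3(BJ)/def2-SVP gave them, the barrier in electronic energy above the minimum at the reactant end of the path in the gas phase is 28.0 kcal/mol at B3LYP-D3(BJ)/def2-SVP, 28.1 kcal/mol at B3LYP/def2-SVP and 25.1 kcal/mol at M06-2X/def2-TZVP.

Reaction energies, same sequence of levels. The geometry's own level has a reaction energy of -26.1 kcal/mol in electronic energy between the minima at the two ends of the path at B3LYP-D3(BJ)/def2-SVP in the gas phase. Leaving the dispersion term out, the calculation finds a reaction energy of -26.2 kcal/mol in electronic energy between the minima at the two ends of the path at B3LYP/def2-SVP//B3LYP-D3(BJ)/def2-SVP in the gas phase. The remaining single point comes out as a reaction energy of -29.8 kcal/mol in electronic energy between the minima at the two ends of the path at M06-2X/def2-TZVP//B3LYP-D3(BJ)/def2-SVP in the gas phase.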